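Look at the two molecules as they are drawn. In `O[C:9](O)=[CH2:8]` the carbon C9 carries two hydroxyl groups, while its neighbour C8 is a plain methylene end. In `[CH-:7]=[N+:3]=[NH:6]` three atoms stand in a row: C7 with a formal negative charge and one hydrogen, N3 in the middle with a formal positive charge, and N6 as the end that bears a hydrogen.

What has to happen to reach `O[C:9]1(O)[CH:7]=[N:3][NH:6][CH2:8]1`? Two new bonds. C9-C7 forms, and C8-N6 forms. That joins the ends of the three-atom chain to the two carbons of the alkene, and C9-C8 drops to a single bond. N6-N3 drops to a single bond as well. At the saddle point the reacting atoms form a ring of five atoms. Note where the hydroxyl groups end up: both stay on C9, next to C7.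

Now you want a height for this saddle point. Before any energy, fix the convention: unless something else is named, an energy here is an electronic energy at B3LYP-D3(BJ)/def2-SVP in the gas phase, and a barrier is counted from the separated molecules. The geometries come from that level, and each other level is a single point on those geometries.

How high is the climb at the geometry's own level? The calculation gives a barrier of 15.1 kcal/mol in electronic energy above the separated molecules at B3LYP-D3(BJ)/def2-SVP in the gas phase.

Does the number stay put when you change the level? Take the other levels by name, one by one. For the next one the calculation gives a barrier of 20.8 kcal/mol in electronic energy above the separated molecules at M06-2X/def2-TZVP//B3LYP-D3(BJ)/def2-SVP in the gas phase. Set against the starting value, in electronic energy in the gas phase, the change from B3LYP-D3(BJ)/def2-SVP to M06-2X/def2-TZVP//B3LYP-D3(BJ)/def2-SVP raises the barrier, counted from the separated molecules, by 5.6 kcal/mol.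

And the third level? There the calculation gives a barrier of 19.3 kcal/mol in electronic energy above the separated molecules at ωB97M-V/def2-TZVP//B3LYP-D3(BJ)/def2-SVP in the gas phase. As for its shift, in electronic energy in the gas phase, the change from B3LYP-D3(BJ)/def2-SVP to ωB97M-V/def2-TZVP//B3LYP-D3(BJ)/def2-SVP raises the barrier, counted from the separated molecules, by 4.2 kcal/mol.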